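Let us draw what we have on the board: `Brc1ccc([C:3]2=[CH:6][CH2:8][S:4][CH:7]=[CH:2]2)cc1>>Brc1ccc(/[C:3]([CH:6]=[CH2:8])=[CH:2]/[CH:7]=[S:4])cc1`. The ring has six atoms: C3, C6, C8, S4, C7 and C2. A para-bromophenyl group sits on C3, and C3 carries the double bond to C6. C8 is the saturated ring carbon, a methylene between C6 and S4. C7 stands on the other side of S4 with a double bond to C2, and C2 is joined to C3. C6, C7 and C2 each carry one hydrogen, and C8 carries two.

Reading across the arrow, S4-C8 breaks. C8-C6 rises to a double bond, as do C3-C2 and S4-C7. C6-C3 and C2-C7 each drop to a single bond.

The step drawn here, read from left to right, is a six-electron ring opening of a 2H-thiopyran, in which the bond from sulfur to the saturated ring carbon breaks, to an open-chain thiocarbonyl compound with a cis middle double bond.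

Before any number, we ask what a forecaster expected from these structures alone. The forecaster reasoned that sulfur is a soft, polarizable atom whose lone pairs push readily into the forming thiocarbonyl. It reasoned that a carbon-sulfur single bond is longer and weaker than a carbon-oxygen bond. It thought the barrier should still stand above a simple bond rotation, since a single bond is being traded for a pi bond. The forecaster expected the open form to lie uphill, since a carbon-sulfur double bond should be a poor pi bond.

Now we need a convention for the numbers: unless something else is named, barriers are counted from the reactant at its lowest located minimum and given in electronic energy, in the gas phase, at ωB97M-V/def2-TZVP//B3LYP-D3(BJ)/def2-SVP. The calculation gives a barrier of 30.8 kcal/mol in electronic energy above the reactant at its lowest located minimum at ωB97M-V/def2-TZVP//B3LYP-D3(BJ)/def2-SVP in the gas phase. On the height of the climb, the blind forecast of 31.0 kcal/mol for the barrier in electronic energy above the reactant at its lowest located minimum at ωB97M-V/def2-TZVP//B3LYP-D3(BJ)/def2-SVP in the gas phase turned out 0.2 kcal/mol too high, which counts as a hit.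

That bare electronic barrier heads our column. The next entry on the board is a barrier of 29.5 kcal/mol in electronic energy with zero-point energy above the reactant at its lowest located minimum at ωB97M-V/def2-TZVP//B3LYP-D3(BJ)/def2-SVP in the gas phase. The barrier, counted from the reactant at its lowest located minimum, falls by 1.3 kcal/mol when electronic energy with zero-point energy takes the place of electronic energy at B3LYP-D3(BJ)/def2-SVP in the gas phase. Then comes a barrier of 29.5 kcal/mol in enthalpy above the reactant at its lowest located minimum at ωB97M-V/def2-TZVP//B3LYP-D3(BJ)/def2-SVP in the gas phase.

The free energy of activation is the free energy of the saddle point minus that of the reactant, the quantity a rate is built from. For that quantity we write a barrier of 29.5 kcal/mol in free energy (harmonic, 1 atm) above the reactant at its lowest located minimum at ωB97M-V/def2-TZVP//B3LYP-D3(BJ)/def2-SVP in the gas phase. The barrier, counted from the reactant at its lowest located minimum, falls by 1.3 kcal/mol when free energy (harmonic, 1 atm) takes the place of electronic energy at B3LYP-D3(BJ)/def2-SVP in the gas phase. We turn to the low modes and note a barrier of 29.5 kcal/mol in free energy (low modes after Grimme, 1 atm) above the reactant at its lowest located minimum at ωB97M-V/def2-TZVP//B3LYP-D3(BJ)/def2-SVP in the gas phase. The standard state is the next thing we touch, and we note a barrier of 29.5 kcal/mol in free energy (harmonic, 1 M) above the reactant at its lowest located minimum at ωB97M-V/def2-TZVP//B3LYP-D3(BJ)/def2-SVP in the gas phase. With both changes we note a barrier of 29.5 kcal/mol in free energy (low modes after Grimme, 1 M) above the reactant at its lowest located minimum at ωB97M-V/def2-TZVP//B3LYP-D3(BJ)/def2-SVP in the gas phase.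

Now we keep the structures and change the method. On the geometries optimised at B3LYP-D3(BJ)/def2-SVP, the saddle point's and those of the minima on both sides, the barrier in electronic energy above the reactant at its lowest located minimum in the gas phase comes to 22.7 kcal/mol at B3LYP-D3(BJ)/def2-SVP, 29.6 kcal/mol at M06-2X/def2-TZVP, 30.0 kcal/mol at ωB97X-D/def2-TZVP and 30.8 kcal/mol at ωB97M-V/def2-TZVP. We write the differences beside those entries. With B3LYP-D3(BJ)/def2-SVP as the reference, M06-2X/def2-TZVP//B3LYP-D3(BJ)/def2-SVP gives a barrier, counted from the reactant at its lowest located minimum, that is 6.9 kcal/mol higher, in electronic energy in the gas phase. With B3LYP-D3(BJ)/def2-SVP as the reference, ωB97X-D/def2-TZVP//B3LYP-D3(BJ)/def2-SVP gives a barrier, counted from the reactant at its lowest located minimum, that is 7.3 kcal/mol higher, in electronic energy in the gas phase.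

That leaves the open-chain end of the step. The path shows a reaction energy of 26.7 kcal/mol in electronic energy between the minima at the two ends of the path at ωB97M-V/def2-TZVP//B3LYP-D3(BJ)/def2-SVP in the gas phase. Our geometry method gives a reaction energy of 21.0 kcal/mol in electronic energy between the minima at the two ends of the path at B3LYP-D3(BJ)/def2-SVP in the gas phase. The board also takes a reaction energy of 19.8 kcal/mol in electronic energy between the reactant and the product, each at its lowest located minimum at ωB97M-V/def2-TZVP//B3LYP-D3(BJ)/def2-SVP in the gas phase. The blind forecast of 12.0 kcal/mol for the reaction energy in electronic energy between the reactant and the product, each at its lowest located minimum at ωB97M-V/def2-TZVP//B3LYP-D3(BJ)/def2-SVP in the gas phase turned out 7.8 kcal/mol too low.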